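`C[C:2](C)([N:8]=[CH2:9])[NH2:3]`

Two methyl groups, the amino group N3 and the nitrogen N8 all sit on C2 in `C[C:2](C)([N:8]=[CH2:9])[NH2:3]>>C[C:2](C)=[N:8][CH2:9][NH2:3]`. This step is classed by the bonds that change in it: a carbon-nitrogen bond forms, a carbon-nitrogen bond breaks, a carbon-nitrogen single bond becomes a double bond and a carbon-nitrogen double bond becomes a single bond; the other members are steps that start from one molecule, taken from a public data set and computed anew, that share this pattern. The sorting looks at the changing bonds and at which of them share an atom, at nothing beyond in the molecule; the members hold up to 10 non-hydrogen atoms.

The reactant is an open-chain molecule, and C2 is a carbon with four non-hydrogen neighbours and no hydrogen of its own. N3 carries two hydrogens and is tied to C2 by a single bond, while N8 carries no hydrogen. From N8 a double bond runs out to C9, a methylene end with two hydrogens. N8 stands between C2 and C9, and the amino group passes from the one carbon to the other across it. C2-N3 breaks and N3-C9 forms as a new bond. C9-N8 drops to a single bond, and C2-N8 rises to a double bond. At the saddle point the reacting atoms form a ring of four atoms. The product is new in two places: C2 bears N8 through a double bond, and C9 bears the amino group N3 beside N8.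

Electronic energies in the gas phase, barriers from the minimum at the reactant end of the path; both levels on geometries from B3LYP-D3(BJ)/def2-SVP. Between M06-2X/def2-TZVP and ωB97M-V/def2-TZVP this step's barrier moves by -0.9 kcal/mol: from 59.9 kcal/mol to 59.0 kcal/mol. The class's own record, 116 steps computed alike: a median move of -1.6 kcal/mol, eight of ten from -2.4 kcal/mol to -0.6 kcal/mol: this step lies inside that span. Take the barrier at M06-2X/def2-TZVP of a next step computed alike and add the median of its class; the barrier at ωB97M-V/def2-TZVP should lie within 1.0 kcal/mol of that: it held in eight of ten or more of these steps. Left as it stands, this step's 59.9 kcal/mol at M06-2X/def2-TZVP lies 0.9 kcal/mol from its barrier at ωB97M-V/def2-TZVP; the sum with the median, 58.3 kcal/mol, is 0.7 kcal/mol off, within the allowance. This step belongs to the 116 steps counted.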